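The bonds to be made and broken are those that differ between the two sides of `COC(=O)[C:4]1=[CH:5][C@H:1]2[C:8](=O)[O:11][C@@H:9]1[C:2](C1CC1)=[CH:10]2>>COC(=O)[c:4]1[cH:5][cH:1][cH:10][c:2](C2CC2)[cH:9]1.O=[C:8]=[O:11]`.

The step drawn here, read from left to right, is a retro-Diels-Alder loss of carbon dioxide from the bicyclic adduct of a 2-pyrone and an alkyne.

Which bonds break? C1-C8 and C9-O11 break. Which bonds form between atoms that stood apart in the reactant? None does.

What surrounds those two bonds in the reactant? In `COC(=O)[C:4]1=[CH:5][C@H:1]2[C:8](=O)[O:11][C@@H:9]1[C:2](C1CC1)=[CH:10]2` a six-membered carbon ring runs through C1, C5, C4, C9, C2 and C10. C1 and C9 are its bridgeheads, each with one hydrogen, and a lactone bridge spans them: C1 is joined to the carbonyl carbon C8, C8 to the oxygen O11, and O11 to C9. The ring holds two drawn double bonds, C5-C4 and C10-C2.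

What do the alkene carbons carry? C4, a neighbour of C9, carries the methyl ester group. C2, the other neighbour of C9, carries the cyclopropyl group. C5 and C10, both joined to C1, each carry one hydrogen.

What becomes of the bridge? C8 leaves with O11 and its carbonyl oxygen as `O=[C:8]=[O:11]`, and O11-C8 rises to a double bond.

What becomes of the six-membered ring? C1-C5, C1-C10, C4-C9 and C9-C2 gain double-bond character, C5-C4 and C10-C2 give up part of theirs, and the ring is now the benzene ring of `COC(=O)[c:4]1[cH:5][cH:1][cH:10][c:2](C2CC2)[cH:9]1`. There C9 is the ring carbon with one hydrogen between the ester-bearing C4 and the cyclopropyl-bearing C2.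

As its zero a barrier has the reactant at its lowest located minimum; the level is B3LYP-D3(BJ)/def2-SVP throughout, and the kind of energy is electronic; no structure was relaxed in a solvent model: each such model acts on the gas-phase geometries as they are. For this step the calculation gives a barrier of 16.6 kcal/mol in the gas phase and of 15.7 kcal/mol in a conductor-like polarizable continuum model of acetonitrile: the change of medium shifts the barrier by -0.9 kcal/mol. With 367 steps of this class counted, a median shift of -1.0 kcal/mol is found, and a span of -1.8 kcal/mol to -0.2 kcal/mol for eight of ten; this step belongs to those counted and lies within that span. If a further step of this class is in question, to get the barrier in the conductor-like model of acetonitrile, take 1.0 kcal/mol off the one in the gas phase; the margin that goes with the estimate is 0.8 kcal/mol, the farthest that the span runs from its median; the margin is on the shift alone, not on how true the continuum model is; more than half of the median shift is margin here (0.8 kcal/mol of 1.0 kcal/mol): the direction carries to a further step, the size much less so. On the present step 16.6 kcal/mol less 1.0 kcal/mol comes out at 15.6 kcal/mol; the barrier computed in the conductor-like model of acetonitrile is 15.7 kcal/mol; the gap, 0.1 kcal/mol, lies inside the margin; with nothing taken off the gap would be 0.9 kcal/mol.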